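I begin with what the forecaster had. It could see the structures, the bonds that change, the level, the medium and the question. It could see no number from the calculation. I take the same place and read the drawing. Here is the step: `C[n:5]1[n:9][n:3][c:4](-c2ccc(-c3ccc([N+](=O)[O-])cc3)o2)[n:7]1>>C[N-:5][N+:7]#[C:4]c1ccc(-c2ccc([N+](=O)[O-])cc2)o1.[N:9]#[N:3]`. As drawn, from left to right, this step is a loss of dinitrogen from a 2,5-disubstituted tetrazole to a nitrile imine.

Now the atoms. The ring has five members: N5, N9, N3, C4 and N7, in that order around. N5 bears the methyl group. C4 bears a furan ring, and that furan carries a nitrophenyl group. Two bonds break: C4-N3 and N5-N9. N9 and N3 leave as dinitrogen, drawn with a triple bond. N5, N7 and C4 stay joined as a chain. In that chain N5 is drawn with the minus charge and the methyl group. N7 is drawn with the plus charge. N7 and C4 are drawn with a triple bond. The furan stays on C4.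

Now the forecaster's thinking. The forecaster reasoned that the barrier must pay for opening the ring before the strong triple bond of dinitrogen can be reaped. It judged that this step should need strong heating. It expected the furyl substituent to conjugate with the developing nitrile imine and lower the barrier somewhat. It expected the methyl on N5 to stabilise the developing nitrogen anion, which is probably a mistake, since methyl is an electron donor. It concluded that one figure should cover all of this.

On to the bonds. Though an N-N bond is ordinarily weaker than a comparable C-N bond, the forecaster mistakenly thought C4-N3 the weaker of the two breaking bonds. It expected conjugation at C4 to assist the cleavage of that bond. C4-N3 should then be the more advanced bond. N5-N9 should lag, since its cleavage generates the charge-separated nitrile imine. The forecaster assumed a definite length for each of the pair. It pictured both bonds broken past the midpoint and dinitrogen not yet finished. It concluded that the transition state should be central.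

I stop there and turn to the calculation. I fix the ground first: the level is ωB97M-V/def2-TZVP//B3LYP-D3(BJ)/def2-SVP in the gas phase and the energies are given in free energy (harmonic, 1 atm), unless something else is named; a barrier is counted from the reactant at its lowest located minimum. How high is the climb? The calculation gives a barrier of 47.4 kcal/mol in free energy (harmonic, 1 atm) above the reactant at its lowest located minimum at ωB97M-V/def2-TZVP//B3LYP-D3(BJ)/def2-SVP in the gas phase. The blind forecast of 38.0 kcal/mol for the barrier in free energy (harmonic, 1 atm) above the reactant at its lowest located minimum at ωB97M-V/def2-TZVP//B3LYP-D3(BJ)/def2-SVP in the gas phase lies 9.4 kcal/mol under the calculated value.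

I want the end point too. The two sides stand apart by a reaction energy in free energy (harmonic, 1 atm) between the separate, relaxed molecules of the two sides at ωB97M-V/def2-TZVP//B3LYP-D3(BJ)/def2-SVP in the gas phase that comes to 8.8 kcal/mol.

Now the saddle point itself. It has a single imaginary frequency of 428i cm-1. The path has a single stage.

I take the lengths one bond at a time. The optimised structures have a C4-N3 distance of 1.36 Å at the reactant end of the path, then a C4-N3 distance of 1.81 Å at the transition state. The forecast of 2.05 Å for C4-N3 is 0.24 Å longer than the calculated value.

The other breaking bond has an N5-N9 distance of 1.33 Å at the reactant end of the path, then an N5-N9 distance of 2.13 Å at the transition state. On that bond: the forecast of 1.80 Å for N5-N9 is 0.33 Å shorter than the calculated value.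

Which motion carries the saddle point? C4-N3 makes up 78% of the stretching of the two breaking bonds in the imaginary mode, and N5-N9 makes up 22% of the stretching of the two breaking bonds in the imaginary mode.

Now I need a measure for the bonds. By bond order is meant the Wiberg bond order in the IAO basis, by charge the IAO charge, at B3LYP-D3(BJ)/def2-SVP. The breaking pair stands at C4-N3 with a bond order of 0.52 at the transition state and N5-N9 with a bond order of 0.35. Among the bonds that stay, I find C4-N7 with a bond order of 1.81, N9-N3 with a bond order of 2.50 and N7-N5 with a bond order of 1.45.

Charges next, each atom at both points. For the atom with the methyl group, the calculation has N5 with a charge of 0.15 e at the reactant end of the path, then N5 with a charge of -0.15 e at the transition state. For a departing atom, it has N3 with a charge of -0.21 e at the reactant end of the path, then N3 with a charge of -0.06 e at the transition state.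

I return to the bonds and measure each against its goal. C4-N3 has covered 61% of the way to its product bond order. N5-N9 has covered 74% of the way to its product bond order. The forecast that C4-N3 would be the more advanced bond does not hold: N5-N9 is ahead. For the pair: the two breaking bonds have made 67% of their change in bond order on average.

Where on the path does the saddle point sit? The blind forecast that the transition state would be central does not hold: the transition state is late.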